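Start at the reactant end of the path, with the step as drawn: `C[C:5]#[N+:7][CH-:8][C:2](Oc1ccccc1)=[CH2:3]>>C[C:5]1=[N:7][CH:8]=[C:2](Oc2ccccc2)[CH2:3]1`. As drawn, from left to right, this step is a 1,5-electrocyclisation of a C-vinyl nitrile ylide. For the bookkeeping, charges are IAO charges and bond orders are Wiberg bond orders in the IAO basis.

On the left sits an open chain. Read it from the methyl end: the methyl group hangs on C5, and C5 is joined by a triple bond to N7, which has the formal plus. N7 is bonded to C8, a carbon with one hydrogen and the formal minus. C8 is tied to C2, and C2 holds the phenoxy group through its oxygen and a double bond to C3, a methylene end. So the chain C5, N7, C8, C2, C3 has five atoms, with C5 and C3 at its two ends.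

The right side of the drawing holds a five-membered ring. There C5 carries the methyl group, C2 carries the phenoxy group, and C3 has two hydrogens and stands between C2 and C5. N7 sits in the ring between C5 and C8 with no formal charge. C5-C3 is the new bond. C2-C3 drops to a single bond. C8-C2 rises to a double bond. C5-N7 is drawn triple on the left and double on the right, and C8-N7 is drawn single on both sides.

What I want from the calculation is the price of making C5-C3 and the place on the path where it is paid. Unless something else is named, an energy here is an electronic energy at B3LYP-D3(BJ)/def2-SVP in the gas phase, and a barrier is counted from the minimum at the reactant end of the path.

C5-C3 is the distance to watch from here on. 2% into the stretch of the path in which the bonds change, the electronic energy at B3LYP-D3(BJ)/def2-SVP in the gas phase stands at 9.1 kcal/mol above the minimum at the reactant end of the path; C5-C3 is 2.80 Å long (bond order 0.13).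

Where does the transition state lie? The transition state comes at 32% of the stretch of the path in which the bonds change.

How far has the bond change come there? Judged by how far the bond change has come at the transition state, 25% (under 40% early, over 60% late), the transition state is early; the per cent of the stretch says where it lies on the way, which is another measure.

How high is the transition state? The climb comes out as a barrier of 12.8 kcal/mol in electronic energy above the minimum at the reactant end of the path at B3LYP-D3(BJ)/def2-SVP in the gas phase. Beside it stands a barrier of 11.1 kcal/mol in electronic energy above the minimum at the reactant end of the path at ωB97M-V/def2-TZVP//B3LYP-D3(BJ)/def2-SVP in the gas phase.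

And where along the stretch is C5-C3 half changed? C5-C3 is half changed at 52% of the stretch of the path in which the bonds change. The path runs in one stage.

Look at C5-C3 once more: 97% into the stretch of the path in which the bonds change, the electronic energy at B3LYP-D3(BJ)/def2-SVP in the gas phase stands at 25.0 kcal/mol below the minimum at the reactant end of the path; C5-C3 is 1.67 Å long (bond order 0.94). At 97% of that stretch the path is not yet at its end: the energy there lies 14.3 kcal/mol above the minimum at the product end of the path. The calculation gives the step a -39.3 kcal/mol reaction energy in electronic energy between the minima at the two ends of the path at B3LYP-D3(BJ)/def2-SVP in the gas phase. On the same geometries the more reliable ωB97M-V/def2-TZVP gives this step a reaction energy of -47.2 kcal/mol.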